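How high is the barrier for this step between an iron complex and a ketone? The drawing sets out both ends of the step.

`C[C:2]([C@H]1C[C@H]2C[C@@H]1C[C@@H]2N=C=S)=[O:7].[FeH2:3]<-1<-2(<-[C-]#[O+])<-[NH:1](CC[P:6]1(C)C)CC[P]2(C)C>>C[C@@H:2]([C@H]1C[C@H]2C[C@@H]1C[C@@H]2N=C=S)[O-:7].[FeH+:3]<-1<-2(<-[C-]#[O+])<-[P](CC[NH:1]1CC[P:6]2(C)C)(C)C`

The step is a hydride transfer from iron to a carbonyl carbon, which gives an ion pair. In the drawing C2-H3a forms while Fe3-H3a breaks. The neural network potential OrbMol v2 yielded both energies and geometries. Arrows in the drawing mark ligands that give both electrons of the bond. The two drawn molecules form one complex at the start. At the start Fe3 holds carbon monoxide and an amine pincer with two dimethylphosphino arms. Fe3 also holds H3a and H3b, and carbon chains join N1, which carries H1, to each phosphorus atom. The ketone carbon C2 bears O7, a methyl group and a bicyclic carbon frame, and that frame also carries an isothiocyanate group. In the end structure C2 holds the former H3a in an alkoxide, while Fe3 keeps H3b, carbon monoxide and the pincer in a cation.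

The forecaster was given the structures, the type of step, the method and a remark on the start, but no number. The forecaster took the iron for an electron-rich centre whose two hydrides, set opposite each other, each weakened the bond across from it, which left H3a unusually ready to leave. It counted the compact phosphino arms as strong donors that added density with little hindrance, and it granted that the carbon monoxide withdrew some density while helping to stabilise the cationic iron left behind. It gave N1-H1 the chief role, reasoning that a hydrogen bond to O7 polarised the ketone before transfer, then held the developing alkoxide, and made charge separation tolerable even in the gas phase. It rated C2 only moderately electrophilic, the carbonyl of an unactivated ketone with a bulky bicyclic group and a distant isothiocyanate adding a faint pull, and it saw no need for prior ligand loss. From these points it settled on a modest barrier and a mildly uphill step, the attraction between the ions offsetting much of the cost of separating charge while the new bond to carbon failed to repay it fully. An uphill step suggested a somewhat late transition state, though the strong hydride donor kept it fairly balanced, with Fe3-H3a well stretched and C2-H3a still long.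

The calculation can now be set beside that reasoning, energies first. OrbMol v2 approximates ωB97M-V/def2-TZVPD, and a small network trained at this level on like steps corrected its electronic energies. All three points were computed with paired spins, as a singlet. Gas-phase electronic energy is meant, counted from the starting minimum. The calculation returns an activation barrier of 6.0 kcal/mol. Just one starting arrangement and conformer of the partners was followed. On the barrier the forecaster offered 12.0 kcal/mol, which is 6.0 kcal/mol too high. The second minimum sits 2.2 kcal/mol above the first, with a barrier that comes to 3.8 kcal/mol for the way back. The guess for end minus start, 6.0 kcal/mol, came out 3.8 kcal/mol too high. The electronic energies hold no zero-point energy, and a hydrogen moves in this step.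

The distances follow, beginning with the hydrogen in transit. At the saddle point C2-H3a measures 1.62 Å. On C2-H3a at the saddle point the forecaster offered 1.55 Å, which is 0.07 Å too short. At the transition state Fe3-H3a stands at 1.66 Å. The guess of 1.70 Å for Fe3-H3a in the transition structure came out 0.04 Å too long. The amine hydrogen, to which the forecaster gave the chief role, comes next. O7···H1 reads 1.74 Å in the transition state, and N1-H1 is 1.04 Å at the transition state. O7-C2 is 1.25 Å at the saddle. At the saddle point Fe3-H3b reads 1.54 Å, and Fe3-P6 stands at 2.19 Å at the transition state. At the transition state Fe3-N1 measures 2.07 Å. At the end H1 is still on N1 and holds O7, and the two ions lie together as a pair. At the end H3a still bridges to Fe3, though no bond is drawn. Bond lengths at the start and the end are left out, as too few were checked. Just this step of the cycle was calculated.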